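Which groups sit on or next to the reacting atoms? The structures show them in `Clc1ccc([C:2]#[N+:5][S-:7])cc1.NC(=O)[CH:3]=[CH2:4]>>NC(=O)[C@@H:3]1[C:2](c2ccc(Cl)cc2)=[N:5][S:7][CH2:4]1`. In the left-hand molecule, C2 is the nitrile carbon and carries a para-chlorophenyl group. The chlorine stands on the ring carbon opposite the point where C2 is attached. N5 lies between C2 and S7 and bears a formal positive charge. S7 closes the chain, bears a formal negative charge and has no other substituent. In the right-hand molecule, C3 carries one hydrogen and a primary amide group, joined through the carbonyl carbon of that group. C4 is a methylene end with two hydrogens and no other substituent.

The step drawn here, read from left to right, is a 1,3-dipolar cycloaddition of a nitrile sulfide to an alkene.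

Which new bonds join the two molecules? Two bonds form: C2-C3 and S7-C4. The carbon with the aryl group meets the carbon with the amide group, and the sulfur meets the methylene end.

What becomes of the bonds already present? No bond breaks outright. C2-N5 is triple as drawn in `[S-:7][N+:5]#[C:2]c1ccc(Cl)cc1` and drops to a double bond. C3-C4 is double as drawn in `C=CC(N)=O` and drops to a single bond. The formal charges on N5 and S7 are gone from the drawn product.

What does the product look like? The structure `NC(=O)[C@H:3]1[CH2:4][S:7][N:5]=[C:2]1c1ccc(Cl)cc1` holds a five-membered ring with three carbons, one nitrogen and one sulfur. Going round it, one passes C3, C2, N5, S7 and C4, and then C3 again. S7 now has two single bonds, one to N5 and one to C4. C2 keeps its aryl group and has its double bond to N5. C3 keeps its amide group and its hydrogen, and as drawn it is a stereocentre, bonded to C2, C4, the carbonyl carbon and that hydrogen. C4 is now a ring methylene between C3 and S7.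

How far along its path does the saddle point of this step lie, and where does that place the step among others of its class? The calculation followed the path from the saddle point down to both ends.

Energies are electronic, at B3LYP-D3(BJ)/def2-SVP in the gas phase, counted from the complex of the two partners; how far a bond has come means the share made of its change in Wiberg bond order between the path's two ends. 10.6 kcal/mol up to the saddle point, -34.4 kcal/mol from end to end of the path. The saddle point in numbers: C2-C3 2.29 Å (bond order 0.27) and S7-C4 2.62 Å (bond order 0.31). On the mean the two forming bonds have come 29% of their way at the saddle point; the 410 steps of its class computed alike show a median of 27%, eight of ten between 22% and 32%: this step lies inside that span. These steps split at their median reaction energy, -33.6 kcal/mol: the more downhill half has its saddle points at a median of 26%, the other half at 29%: in this class the bonds have come less far at the saddle points of the more downhill steps; this step is of the more downhill half. Beside two other classes computed alike, from the most downhill on, each with its median reaction energy and the median of how far the bonds have come at its saddle points: this step's own class, 410 steps: -33.6 kcal/mol, 27%; 614 steps of the kind a hetero-Diels-Alder reaction of a diene with a heterodienophile: -15.4 kcal/mol, 43%; 210 steps of the kind an electrocyclic ring opening of a cyclobutene: -9.5 kcal/mol, 45%. In this step's class the bonds have come within 5 points of the class's median in eight of ten or more of the steps: so much to allow for on a next step of the class; less far the more downhill that next step is. For steps of this kind the more reliable ωB97M-V/def2-TZVP puts the reaction energy about 10 kcal/mol lower than B3LYP-D3(BJ)/def2-SVP does, which would make it about -44 kcal/mol for this step. At ωB97M-V/def2-TZVP the median reaction energy for this step's class would be about -44 kcal/mol in place of -33.6 kcal/mol.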